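`CN(C)C(=O)[C:9]1=[CH:3][N:7](C)[C:6](=[O:5])[C:1]1=O`

Let us start with what hangs where on this five-membered ring. N7 carries a methyl group and is joined to C3, which bears a hydrogen, and to the carbonyl carbon C6. C6 is joined to C1, a second carbonyl carbon, and C1 is joined to C9, which holds the dimethylamide group and a double bond to C3. Here is the step we want to think through: `CN(C)C(=O)[C:9]1=[CH:3][N:7](C)[C:6](=[O:5])[C:1]1=O>>CN(C)C(=O)[C:9](/[CH:3]=[N:7]/C)=[C:1]=O.[C-:6]#[O+:5]`. The step drawn here, read from left to right, is a loss of carbon monoxide from a pyrrole-2,3-dione to an imidoylketene.

We read N7-C6 and C6-C1 as the two bonds that break, so C6 leaves with O5 as carbon monoxide. N7-C3 rises to a double bond, C1-C9 rises to a double bond in the ketene, C6-O5 rises to a triple bond, and C9-C3 drops to a single bond.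

What should the structures alone tell us about the energy? The forecaster reasoned that C6-C1 should be weak because it joins two carbonyl carbons. It reasoned that the lone pair on N7 could push electron density toward C6 as C6 leaves. It also expected conjugation to help the emerging imine and ketene. The forecaster argued that two sigma bonds would have to break substantially before the new pi bonds were complete, and that this would work against those aids. The forecaster thought the step would be uphill in electronic energy. It reasoned that carbon monoxide and the ketene would return part of the energy of the two broken bonds but not all of it.

Before any energy goes on the board, our convention: unless something else is named, an energy here is an electronic energy at ωB97M-V/def2-TZVP on geometries from B3LYP-D3(BJ)/def2-SVP in the gas phase and a barrier is counted from the reactant at its lowest located minimum. The calculation arrives at a 40.5 kcal/mol barrier above the reactant at its lowest located minimum, in electronic energy at ωB97M-V/def2-TZVP//B3LYP-D3(BJ)/def2-SVP in the gas phase. On its height, the blind forecast of 38.0 kcal/mol for the barrier in electronic energy above the reactant at its lowest located minimum at ωB97M-V/def2-TZVP//B3LYP-D3(BJ)/def2-SVP in the gas phase proved 2.5 kcal/mol too low.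

Now we walk through the kinds of energy. Zero-point energy is the next term on the board, and with it we write a 37.2 kcal/mol barrier above the reactant at its lowest located minimum, in electronic energy with zero-point energy at ωB97M-V/def2-TZVP//B3LYP-D3(BJ)/def2-SVP in the gas phase. The enthalpy of activation is the difference in enthalpy between the saddle point and the reactant, which puts the zero-point and thermal terms on top of the electronic energy. As an enthalpy, the climb comes out as a 37.9 kcal/mol barrier above the reactant at its lowest located minimum, in enthalpy at ωB97M-V/def2-TZVP//B3LYP-D3(BJ)/def2-SVP in the gas phase. Free energy brings us to a 36.1 kcal/mol barrier above the reactant at its lowest located minimum, in free energy (harmonic, 1 atm) at ωB97M-V/def2-TZVP//B3LYP-D3(BJ)/def2-SVP in the gas phase. Going from electronic energy to free energy (harmonic, 1 atm) at B3LYP-D3(BJ)/def2-SVP in the gas phase lowers the barrier, counted from the reactant at its lowest located minimum, by 4.4 kcal/mol. The low modes, treated on their own, give a 36.4 kcal/mol barrier above the reactant at its lowest located minimum, in free energy (low modes after Grimme, 1 atm) at ωB97M-V/def2-TZVP//B3LYP-D3(BJ)/def2-SVP in the gas phase. A change of standard state brings a 36.1 kcal/mol barrier above the reactant at its lowest located minimum, in free energy (harmonic, 1 M) at ωB97M-V/def2-TZVP//B3LYP-D3(BJ)/def2-SVP in the gas phase and a 36.4 kcal/mol barrier above the reactant at its lowest located minimum, in free energy (low modes after Grimme, 1 M) at ωB97M-V/def2-TZVP//B3LYP-D3(BJ)/def2-SVP in the gas phase.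

Where do we count from? Our zero so far is the reactant at its lowest located minimum. The path has a starting minimum of its own, and that zero gives a 40.6 kcal/mol barrier above the minimum at the reactant end of the path, in electronic energy at ωB97M-V/def2-TZVP//B3LYP-D3(BJ)/def2-SVP in the gas phase.

Where does the step lead? The path ends with a reaction energy of 26.5 kcal/mol between the minima at the two ends of the path, in electronic energy at ωB97M-V/def2-TZVP//B3LYP-D3(BJ)/def2-SVP in the gas phase. Our board also carries a reaction energy of 34.8 kcal/mol between the minima at the two ends of the path, in electronic energy at B3LYP-D3(BJ)/def2-SVP in the gas phase. The separated products give a reaction energy of 28.6 kcal/mol between the separate, relaxed molecules of the two sides, in electronic energy at ωB97M-V/def2-TZVP//B3LYP-D3(BJ)/def2-SVP in the gas phase. The blind forecast of 12.0 kcal/mol for the reaction energy in electronic energy between the separate, relaxed molecules of the two sides at ωB97M-V/def2-TZVP//B3LYP-D3(BJ)/def2-SVP in the gas phase proved 16.6 kcal/mol too low.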